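`C[C@@H](c1ccc(Br)cc1)[CH:3]=[O+:6][BH-:5](C)C`

Bonds to make and break, H5-C3 and B5-H5, as drawn: `C[C@@H](c1ccc(Br)cc1)[CH:3]=[O+:6][BH-:5](C)C>>C[C@@H](c1ccc(Br)cc1)[CH2:3][O:6][B:5](C)C`. The step drawn here, read from left to right, is a hydride shift from boron to carbon in the Lewis adduct of a borane and a carbonyl compound. Left side, for my notes: `C[BH-:5](C)[O+:6]=[CH:3][C@@H](C)c1ccc(Br)cc1` is one species, the adduct, with the aldehyde oxygen O6 bonded to the boron B5. O6 carries the formal plus charge and B5 the formal minus charge. B5 has four neighbours: two methyl groups, H5 and O6. C3 is the aldehyde carbon and has three neighbours: O6 through a double bond, its own hydrogen, and a stereocentre that carries a methyl group, a hydrogen and a para-bromophenyl ring. Right side: `C[B:5](C)[O:6][CH2:3][C@@H](C)c1ccc(Br)cc1` is a neutral borinic ester, with no formal charge anywhere. H5 passes from B5 to C3, where the new H5-C3 bond forms. C3 now has four neighbours: the former H5, its own hydrogen, O6 and the stereocentre. C3-O6 drops to a single bond, and O6 is joined by single bonds to C3 and B5. B5 is left with three neighbours: the two methyl groups and O6. The geometries come from B3LYP-D3(BJ)/def2-SVP and stay the same at both levels; reaction energies are differences between the reactant and the product, each at its lowest located minimum; the comparison is of electronic energies in the gas phase. For this step the calculation gives a reaction energy of -47.1 kcal/mol at B3LYP-D3(BJ)/def2-SVP and of -45.9 kcal/mol at B3LYP-D3(BJ)/def2-TZVP, a shift of +1.2 kcal/mol. Over 253 counted steps of this class, the median shift is +1.1 kcal/mol, with eight of ten between +0.3 kcal/mol and +1.5 kcal/mol; this step, one of those counted, lies inside that span. As to a further step of the class, add 1.1 kcal/mol to its reaction energy at B3LYP-D3(BJ)/def2-SVP to estimate the one at B3LYP-D3(BJ)/def2-TZVP, with a margin of 0.8 kcal/mol, that span's farthest reach from its median; the margin tells how well the one level can stand in for the other in this class, not how accurate either is. For this step the rule yields -47.1 kcal/mol plus 1.1 kcal/mol, that is -46.0 kcal/mol; the value computed at B3LYP-D3(BJ)/def2-TZVP is -45.9 kcal/mol; the difference, 0.1 kcal/mol, is inside the margin.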